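Study notes, the bonds to make: in `[CH2:1]=[S+:9][O-:8].C/[CH:6]=[CH:4]\c1cc(F)cc(F)c1>>C[C@@H:6]1[O:8][S:9][CH2:1][C@@H:4]1c1cc(F)cc(F)c1`, C1-C4 and O8-C6 form, and nothing drawn breaks outright. C1-S9 drops to a single bond, and C4-C6 drops to a single bond. Reading the atoms off the drawing: C1 is the methylene carbon of the three-atom unit C1, S9, O8, with a formal plus charge on S9 and a formal minus charge on O8. On the alkene, C6 carries the methyl group and C4 carries the difluorophenyl ring. C1 joins C4 and O8 joins C6, so the three-atom unit and the two alkene carbons close a ring. The product `C[C@@H:6]1[O:8][S:9][CH2:1][C@@H:4]1c1cc(F)cc(F)c1` is that five-membered ring, in the order C1, S9, O8, C6, C4, with the methyl group on C6 and the aryl ring on C4.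

The step drawn here, read from left to right, is a 1,3-dipolar cycloaddition of a sulfine (a thiocarbonyl oxide) to an alkene.

At the saddle point the reacting atoms form a ring of five atoms, and the transition state is endo with respect to the methyl group.

Now the questions for these notes. How high is this saddle point above the two separated molecules? Does that height stay put when the same structures are handed to other methods? How many different numbers can one saddle point carry?

Some bookkeeping before any energy: energies are given in electronic energy at ωB97M-V/def2-TZVP//B3LYP-D3(BJ)/def2-SVP in the gas phase, unless something else is named, and a barrier is counted from the separated molecules. This step carries a barrier of 19.3 kcal/mol in electronic energy above the separated molecules at ωB97M-V/def2-TZVP//B3LYP-D3(BJ)/def2-SVP in the gas phase.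

Now hold the geometries still and change only the method behind the energy. Side by side, keeping the structures of the saddle point and of the minima on both sides as B3LYP-D3(BJ)/def2-SVP gave them, the barrier in electronic energy above the separated molecules in the gas phase is 8.4 kcal/mol at B3LYP-D3(BJ)/def2-SVP, 11.9 kcal/mol at M06-2X/6-31G(d), 8.1 kcal/mol at PBE0-D3(BJ)/def2-SVP, 15.7 kcal/mol at PBE0-D3(BJ)/def2-TZVP and 19.3 kcal/mol at ωB97M-V/def2-TZVP.

Each of those can be read against the method that produced the geometries, so I write the shifts down one at a time. One entry: set against B3LYP-D3(BJ)/def2-SVP, M06-2X/6-31G(d)//B3LYP-D3(BJ)/def2-SVP raises the barrier, counted from the separated molecules, by 3.6 kcal/mol, both in electronic energy in the gas phase. Next, set against B3LYP-D3(BJ)/def2-SVP, PBE0-D3(BJ)/def2-SVP//B3LYP-D3(BJ)/def2-SVP moves the barrier, counted from the separated molecules, by 0.2 kcal/mol, which counts as about the same, both in electronic energy in the gas phase. Then, set against B3LYP-D3(BJ)/def2-SVP, PBE0-D3(BJ)/def2-TZVP//B3LYP-D3(BJ)/def2-SVP raises the barrier, counted from the separated molecules, by 7.3 kcal/mol, both in electronic energy in the gas phase.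

Where does the step lead once the ring has closed? I note both values for the two ends of the path.

The path ends with a reaction energy of -34.9 kcal/mol in electronic energy between the minima at the two ends of the path at B3LYP-D3(BJ)/def2-SVP in the gas phase.

The step has a reaction energy of -30.1 kcal/mol in electronic energy between the minima at the two ends of the path at ωB97M-V/def2-TZVP//B3LYP-D3(BJ)/def2-SVP in the gas phase.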